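Two paths leave the same pair of molecules, the azide `CS(=O)(=O)[N:7]=[N+:4]=[N-:1]` and the alkene `CNC(=O)[CH:6]=[CH2:3]`. In the azide, N7 carries the methanesulfonyl group, N4 stands in the middle of the nitrogen chain and N1 is the terminal nitrogen. In the alkene, C6 carries the amide group and C3 is the methylene end. Both paths join the two ends of the azide to the two carbons of the alkene, and they part over which carbon meets which nitrogen. On the path named substituted carbon at terminal nitrogen, drawn as `CS(=O)(=O)[N:7]=[N+:4]=[N-:1].CNC(=O)[CH:6]=[CH2:3]>>CNC(=O)[C@H:6]1[N:1]=[N:4][N:7](S(C)(=O)=O)[CH2:3]1`, N1-C6 and N7-C3 form, and the product is `CNC(=O)[C@@H]1CN(S(C)(=O)=O)N=N1`. On the path named substituted carbon at substituted nitrogen, drawn as `CS(=O)(=O)[N:7]=[N+:4]=[N-:1].CNC(=O)[CH:6]=[CH2:3]>>CNC(=O)[C@H:6]1[N:7](S(C)(=O)=O)[N:4]=[N:1][CH2:3]1`, N7-C6 and N1-C3 form, and the product is `CNC(=O)[C@@H:6]1[CH2:3][N:1]=[N:4][N:7]1S(C)(=O)=O`. Each product holds a ring of five atoms, with the sulfonyl group on N7 and the amide group on C6. The two rings differ in which nitrogen is bonded to C6. On both paths N7-N4 drops to a single bond and C3-C6 drops to a single bond.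

Three things stay open. How far have the new bonds come at each transition state? How high is each barrier? Do the two barriers stand apart?

At the transition state of each path the reacting atoms form a ring of five atoms, and the carbonyl group on C6 stands s-cis. Progress is told in bond orders, and bond orders are Wiberg bond orders in the IAO basis, at B3LYP-D3(BJ)/def2-SVP. Along the path that joins C6 to N1, N7-C3 has covered 40% of the way to its product bond order at the transition state of the substituted carbon at terminal nitrogen path, and N1-C6 has covered 33% of the way to its product bond order. Along the path that joins C6 to N7, N7-C6 has covered 31% of the way to its product bond order at the transition state of the substituted carbon at substituted nitrogen path, and N1-C3 has covered 43% of the way to its product bond order.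

That leaves the energies. The level is ωB97M-V/def2-TZVP//B3LYP-D3(BJ)/def2-SVP in the gas phase, the energies are given in electronic energy and a barrier is counted from the separated molecules, unless something else is named. Set side by side, the barrier in electronic energy above the separated molecules at ωB97M-V/def2-TZVP//B3LYP-D3(BJ)/def2-SVP in the gas phase on the substituted carbon at substituted nitrogen path, 14.3 kcal/mol, and that on the substituted carbon at terminal nitrogen path, 14.5 kcal/mol, are about the same. Put as a gap, the barrier in electronic energy above the separated molecules at ωB97M-V/def2-TZVP//B3LYP-D3(BJ)/def2-SVP in the gas phase of the substituted carbon at terminal nitrogen path and that of the substituted carbon at substituted nitrogen path lie 0.2 kcal/mol apart, which counts as about the same. On the choice between the two paths, the substituted carbon at substituted nitrogen path and the substituted carbon at terminal nitrogen path lie too close to name a winner.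

What sets the two transition states apart, if anything? Where does each stand along its path? The transition state is early in both paths. How far have the forming bonds come on average? The mean share of their change in bond order that the two forming bonds have made at the transition state of the substituted carbon at substituted nitrogen path, 37%, and that at the transition state of the substituted carbon at terminal nitrogen path, 36%, are about the same. How evenly do the two forming bonds share the change at each transition state? The synchronicity at the transition state of the substituted carbon at substituted nitrogen path, 0.84, is smaller than that at the transition state of the substituted carbon at terminal nitrogen path, 0.90. And the two products relative to the starting molecules? The reaction energy in electronic energy between the separate, relaxed molecules of the two sides at ωB97M-V/def2-TZVP//B3LYP-D3(BJ)/def2-SVP in the gas phase on the substituted carbon at terminal nitrogen path, -30.7 kcal/mol, is higher than that on the substituted carbon at substituted nitrogen path, -32.5 kcal/mol.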